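What sits where in `CC[N+:9](=[CH2:3])[O-:6].C/[CH:1]=[CH:7]/C(F)(F)F>>CC[N:9]1[CH2:3][C@@H:7](C(F)(F)F)[C@H:1](C)[O:6]1`: C3 is a bare methylene end on N9, N9 carries an ethyl group and O6, and O6 holds the formal negative charge against the formal positive charge on N9. On the alkene, C1 bears a methyl group and C7 bears the trifluoromethyl group.

The step drawn here, read from left to right, is a 1,3-dipolar cycloaddition of a nitrone to an alkene.

C3-C7 and O6-C1 are the two bonds that form, and they close a five-membered ring of N9, C3, C7, C1 and O6. C3-N9 drops to a single bond, and C7-C1 drops to a single bond. The transition state here is exo. Endo and exo go by the alkene's methyl group here, and not by its trifluoromethyl group.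

The forecaster reasoned that the trifluoromethyl group on C7 would pull density from the alkene and hold the barrier down. The forecaster expected the substitution on both alkene carbons to work the other way on the barrier. The forecaster reasoned that trading two pi bonds for two sigma bonds should release energy, and that closing the five-membered ring should give some of it back.

How high is the climb, then? The setting, unless another is named: electronic energy, ωB97M-V/def2-TZVP//B3LYP-D3(BJ)/def2-SVP, the gas phase, with a barrier measured from the separated molecules.

The calculation arrives at an 8.1 kcal/mol barrier above the separated molecules, in electronic energy at ωB97M-V/def2-TZVP//B3LYP-D3(BJ)/def2-SVP in the gas phase. The blind forecast of 17.0 kcal/mol for the barrier in electronic energy above the separated molecules at ωB97M-V/def2-TZVP//B3LYP-D3(BJ)/def2-SVP in the gas phase was 8.9 kcal/mol too high.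

Now the kinds of energy, one at a time. Zero-point energy is the vibrational energy that a molecule keeps even in its ground state. With that term included, the step has a 9.6 kcal/mol barrier above the separated molecules, in electronic energy with zero-point energy at ωB97M-V/def2-TZVP//B3LYP-D3(BJ)/def2-SVP in the gas phase. Enthalpy comes next, with an 8.9 kcal/mol barrier above the separated molecules, in enthalpy at ωB97M-V/def2-TZVP//B3LYP-D3(BJ)/def2-SVP in the gas phase. Free energy in the harmonic treatment brings a 22.7 kcal/mol barrier above the separated molecules, in free energy (harmonic, 1 atm) at ωB97M-V/def2-TZVP//B3LYP-D3(BJ)/def2-SVP in the gas phase. Treating the low modes after Grimme gives a 23.3 kcal/mol barrier above the separated molecules, in free energy (low modes after Grimme, 1 atm) at ωB97M-V/def2-TZVP//B3LYP-D3(BJ)/def2-SVP in the gas phase. Changing the standard state brings a 20.8 kcal/mol barrier above the separated molecules, in free energy (harmonic, 1 M) at ωB97M-V/def2-TZVP//B3LYP-D3(BJ)/def2-SVP in the gas phase, and for the Grimme treatment a 21.4 kcal/mol barrier above the separated molecules, in free energy (low modes after Grimme, 1 M) at ωB97M-V/def2-TZVP//B3LYP-D3(BJ)/def2-SVP in the gas phase.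

So far every count began at the separated molecules. The reactant end of the path offers a second zero, the complex of the two partners. From that complex the climb is a 15.3 kcal/mol barrier above the complex of the two partners, in electronic energy at ωB97M-V/def2-TZVP//B3LYP-D3(BJ)/def2-SVP in the gas phase. With zero-point energy included, the count from the complex comes to a 15.9 kcal/mol barrier above the complex of the two partners, in electronic energy with zero-point energy at ωB97M-V/def2-TZVP//B3LYP-D3(BJ)/def2-SVP in the gas phase. Enthalpy gives a 14.8 kcal/mol barrier above the complex of the two partners, in enthalpy at ωB97M-V/def2-TZVP//B3LYP-D3(BJ)/def2-SVP in the gas phase. Harmonic free energy gives an 18.1 kcal/mol barrier above the complex of the two partners, in free energy (harmonic, 1 M) at ωB97M-V/def2-TZVP//B3LYP-D3(BJ)/def2-SVP in the gas phase. The Grimme treatment gives a 17.3 kcal/mol barrier above the complex of the two partners, in free energy (low modes after Grimme, 1 M) at ωB97M-V/def2-TZVP//B3LYP-D3(BJ)/def2-SVP in the gas phase. Counted from the complex of the two partners the barrier in electronic energy at B3LYP-D3(BJ)/def2-SVP in the gas phase is 10.2 kcal/mol higher than counted from the separated molecules. One caution: in a basis of this size each partner borrows the other's basis functions once the two are close, which lowers the complex and the transition state by a few kcal/mol against the separated molecules (basis-set superposition).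

Last, where the step leads. The step delivers a reaction energy that comes to -37.1 kcal/mol between the separate, relaxed molecules of the two sides, in electronic energy at ωB97M-V/def2-TZVP//B3LYP-D3(BJ)/def2-SVP in the gas phase. The blind forecast of -28.0 kcal/mol for the reaction energy in electronic energy between the separate, relaxed molecules of the two sides at ωB97M-V/def2-TZVP//B3LYP-D3(BJ)/def2-SVP in the gas phase was 9.1 kcal/mol too high. The path spans a reaction energy that comes to -29.9 kcal/mol between the minima at the two ends of the path, in electronic energy at ωB97M-V/def2-TZVP//B3LYP-D3(BJ)/def2-SVP in the gas phase. The same path shows a reaction energy that comes to -24.0 kcal/mol between the minima at the two ends of the path, in electronic energy at B3LYP-D3(BJ)/def2-SVP in the gas phase.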